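Which bonds change in the step `CC1(Sc2c(c(O)cc(c2)CCCCC)[C@@H](C1)[N:2](C[C@H](O)C)CCC[CH2:9][Br:4])C>>c1c(c2[C@H]([N+:2]3([CH2:9]CCC3)C[C@@H](C)O)CC(C)(Sc2cc1CCCCC)C)O.[Br-:4]`, what does its transition state look like, and what does the step cost in energy?

N2 is a tertiary amine nitrogen with three carbon substituents: a ring carbon of the sulfur-bearing ring, bonded directly to the aromatic ring; a hydroxypropyl chain with its own stereocentre; and a chain of four carbons. That chain carries Br4 on C9, a methylene carbon whose other neighbours are two hydrogens and the next methylene of the chain. The sulfur-bearing ring has six members, is fused to the aromatic ring and holds two methyl groups on the carbon next to sulfur. The hydroxyl and pentyl groups on the aromatic ring are bonded to neither N2 nor C9.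

N2 and C9 belong to the same molecule. Two bonds change: N2-C9 forms and C9-Br4 breaks. The product holds a new five-membered ring. Its nitrogen carries a formal positive charge, and bromide is a separate ion. As drawn, the step is a displacement of bromide by an amine of the same chain, which closes a ring.

How long are the two bonds in the computed structures? The geometry on the reactant side has C9-Br4 at 1.96 Å at the reactant end. Against that stands N2-C9 at 2.09 Å and C9-Br4 at 2.45 Å in the transition state. The new bond appears with N2-C9 of length 1.52 Å in the path's last minimum.

The Wiberg bond orders were computed with GFN2-xTB. What are the bond orders of the two changing bonds at the transition state? The optimised structure has N2-C9 with a bond order of 0.30 at the saddle point and C9-Br4 with a bond order of 0.58.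

What does it cost to reach this structure, and where does the step finish?

OrbMol v2 (a neural network potential) gave the energies and structures. Energies are gas-phase electronic energy, measured from the path's first minimum, unless said otherwise. The climb comes out as a barrier of 21.9 kcal/mol. For the step as a whole, the computation finds a reaction energy that comes to -7.8 kcal/mol from the first minimum to the last, the products staying together as an ion pair. The path started from a single initial conformer. The potential approximates ωB97M-V/def2-TZVPD.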